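`C[B:5](C)[C@H:8]1[CH:7]=[CH:9][C:4](F)=[CH:1]1`

The question asks what number stands for the barrier of the step below, and from where and how that number is counted.

The boron atom B5 carries two methyl groups and is bonded to C8, which also bears a hydrogen. The ring in both structures has five carbon atoms. The ring neighbours of C8 are C7 and C1. C7 is double-bonded to C9, C1 is double-bonded to C4, and C4 bears the fluorine.

The reaction as drawn is `C[B:5](C)[C@H:8]1[CH:7]=[CH:9][C:4](F)=[CH:1]1>>C[B:5](C)[C@@H:7]1[CH:8]=[CH:1][C:4](F)=[CH:9]1`.

Read across the arrow, B5-C8 breaks and B5-C7 forms. C8-C1 rises to a double bond, and C9-C4 rises to a double bond. C7-C9 drops to a single bond, and C4-C1 drops to a single bond.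

The step drawn here, read from left to right, is a [1,5]-sigmatropic shift of a boryl group around a cyclopentadiene ring. The two sides of this step are mirror images of one molecule, which a drawing without stereo marks does not show: the step is degenerate.

Three questions are open. From which point is the barrier counted? How far does the number move between levels of theory on the same geometries? How far does it move when a solvent is brought in?

The level is ωB97M-V/def2-TZVP//B3LYP-D3(BJ)/def2-SVP in the gas phase and the energies are given in electronic energy, unless something else is named; a barrier is counted from the reactant at its lowest located minimum. The saddle point stands at a barrier of 5.7 kcal/mol in electronic energy above the reactant at its lowest located minimum at ωB97M-V/def2-TZVP//B3LYP-D3(BJ)/def2-SVP in the gas phase. The path also ends in a minimum of its own on the reactant side, and a count can start there. The same saddle point then stands at a barrier of 5.2 kcal/mol in electronic energy above the minimum at the reactant end of the path at ωB97M-V/def2-TZVP//B3LYP-D3(BJ)/def2-SVP in the gas phase.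

Next comes the level of theory, with the geometries held fixed. The barrier in electronic energy above the reactant at its lowest located minimum in the gas phase, always with the saddle point and the minima on both sides as optimised at B3LYP-D3(BJ)/def2-SVP, comes to 5.9 kcal/mol at B3LYP-D3(BJ)/def2-SVP, 4.2 kcal/mol at M06-2X/6-31G(d), 4.6 kcal/mol at M06-2X/def2-TZVP, 5.5 kcal/mol at ωB97X-D/def2-SVP and 5.7 kcal/mol at ωB97M-V/def2-TZVP. Each of these can be set against the level on which the geometries were optimised. Going from B3LYP-D3(BJ)/def2-SVP to M06-2X/6-31G(d)//B3LYP-D3(BJ)/def2-SVP, in electronic energy in the gas phase, lowers the barrier, counted from the reactant at its lowest located minimum, by 1.7 kcal/mol. In the second comparison, going from B3LYP-D3(BJ)/def2-SVP to M06-2X/def2-TZVP//B3LYP-D3(BJ)/def2-SVP, in electronic energy in the gas phase, lowers the barrier, counted from the reactant at its lowest located minimum, by 1.3 kcal/mol. For the remaining comparison, going from B3LYP-D3(BJ)/def2-SVP to ωB97X-D/def2-SVP//B3LYP-D3(BJ)/def2-SVP, in electronic energy in the gas phase, moves the barrier, counted from the reactant at its lowest located minimum, by 0.4 kcal/mol, which counts as about the same.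

Last come the continuum settings, two models for each of two solvents. Going from the gas phase to a conductor-like polarizable continuum model of acetonitrile at B3LYP-D3(BJ)/def2-SVP, in electronic energy, moves the barrier, counted from the reactant at its lowest located minimum, by 0.1 kcal/mol, which counts as about the same. With the other model of the same solvent, going from the gas phase to the SMD (solvation model based on density) continuum model of acetonitrile at B3LYP-D3(BJ)/def2-SVP, in electronic energy, moves the barrier, counted from the reactant at its lowest located minimum, by 0.2 kcal/mol, which counts as about the same. The second solvent comes next, and going from the gas phase to a conductor-like polarizable continuum model of toluene at B3LYP-D3(BJ)/def2-SVP, in electronic energy, moves the barrier, counted from the reactant at its lowest located minimum, by 0.1 kcal/mol, which counts as about the same. With its other model, going from the gas phase to the SMD (solvation model based on density) continuum model of toluene at B3LYP-D3(BJ)/def2-SVP, in electronic energy, moves the barrier, counted from the reactant at its lowest located minimum, by 0.2 kcal/mol, which counts as about the same.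

Where does the step lead? The step has a reaction energy of 0.0 kcal/mol in electronic energy between the minima at the two ends of the path at ωB97M-V/def2-TZVP//B3LYP-D3(BJ)/def2-SVP in the gas phase. It also has a reaction energy of 0.0 kcal/mol in electronic energy between the minima at the two ends of the path at B3LYP-D3(BJ)/def2-SVP in the gas phase.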